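Let us stand at the reactant end of the path and write the whole step on the board: `C[N-:4][N+:1]#[C:2]C(F)(F)F.CCC(=O)/[CH:7]=[CH:9]/C>>CCC(=O)[C@H:7]1[C:2](C(F)(F)F)=[N:1][N:4](C)[C@@H:9]1C`.

The step drawn here, read from left to right, is a 1,3-dipolar cycloaddition of a nitrile imine to an alkene.

We take the left partner atom by atom. C2 carries the trifluoromethyl group and is joined to N1 by a triple bond. N1 bears the formal positive charge and is joined to N4, and N4 bears the formal negative charge and a methyl group. So the chain C2, N1, N4 has three atoms, and its two ends, C2 and N4, are the atoms that take on new partners.

Now the right partner. C7 and C9 are joined by a double bond. C7 carries a carbonyl group, whose carbon also bears an ethyl group, and C9 carries a methyl group.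

Reading across the arrow, two bonds form: C2-C7 and N4-C9. They close a ring of five atoms, C2, N1, N4, C9 and C7. In the drawn product, C2 and N1 are joined by a double bond, N1 and N4 by a single bond, and C7-C9 drops to a single bond. C7 and C9 are stereocentres there.

Our numbers need their terms, so two notes go in the corner of the board. The level is B3LYP-D3(BJ)/def2-SVP in the gas phase, the energies are given in electronic energy and a barrier is counted from the complex of the two partners, unless something else is named. The bond orders are of Wiberg's kind, in the IAO basis.

Now we put a finger on two pairs of atoms, C2 with C7 and N4 with C9, the pairs that the new bonds join. The point at 1% of the stretch of the path in which the bonds change has an electronic energy at B3LYP-D3(BJ)/def2-SVP in the gas phase of 4.2 kcal/mol above the complex of the two partners, with 2.70 Å for C2-C7 (bond order 0.05), 2.66 Å for N4-C9 (0.07).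

Where on the path does the transition state lie? The transition state comes at 34% of the stretch of the path in which the bonds change.

And how far have the bond changes come there? Judged by how far the bond changes have come at the transition state, 23% on average (under 40% early, over 60% late), the transition state is early; the per cent of the stretch says where it lies on the way, which is another measure.

How high does the transition state stand? The calculation gives a barrier that comes to 7.4 kcal/mol above the complex of the two partners, in electronic energy at B3LYP-D3(BJ)/def2-SVP in the gas phase. Next to it on the board we write a barrier that comes to 9.8 kcal/mol above the complex of the two partners, in electronic energy at ωB97M-V/def2-TZVP//B3LYP-D3(BJ)/def2-SVP in the gas phase.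

The path runs in one stage. In the calculation the transition state is s-cis: the oxygen of the carbonyl group on C7 stands on the same side of its bond to C7 as the double bond C7-C9.

We turn once more to C2-C7 and N4-C9. The point at 51% of the stretch of the path in which the bonds change has an electronic energy at B3LYP-D3(BJ)/def2-SVP in the gas phase of 4.2 kcal/mol above the complex of the two partners, with 2.21 Å for C2-C7 (bond order 0.42), 2.07 Å for N4-C9 (0.47). The point at 51% of that stretch is not the path's end: its energy stands 63.2 kcal/mol above the minimum at the product end of the path. For the whole step we write a reaction energy that comes to -59.0 kcal/mol between the minima at the two ends of the path, in electronic energy at B3LYP-D3(BJ)/def2-SVP in the gas phase.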